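I start with the rings and how they are joined. I draw `c12c(cco1)c(ncc2)Oc1c[cH:5][c:9](-[c:8]2[n:6]3[n:7]cnc3cn[cH:2]2)[c:1]([CH3:3])c1`, molecule A. A five-membered ring with oxygen is fused to a pyridine ring. An ether oxygen links that pair to a benzene ring. The benzene ring is bonded through C9 to C8 of a six-membered ring with two nitrogens. That ring is fused to a five-membered ring with three nitrogens.

I draw `[c:19]1(-[c:12]2[c:16]([CH3:11])c(C(=O)NC3CC3)[nH][cH:20]2)[c:15]2[cH:13]cc(C(F)(F)F)cc2[nH][cH:17]1`, molecule B. A pyrrole ring carries a cyclopropyl amide. It is bonded through C12 to C19 of an indole. The benzene part of the indole bears a trifluoromethyl group.

The origin of both energies and geometries is OrbMol v2, a neural network potential.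

I look at the two axes side by side. The step, each time, is a biaryl-type turn through the plane. Each axis is a single bond between aromatic carbons. Each runs from a single ring to a fused ring system. Here they part. In molecule A the axis joins two six-membered rings. In molecule B it joins two five-membered rings. The molecules differ in more than the groups beside the axis.

I take molecule A first and read the neighbours. Next to the axis of molecule A, C1 bears a methyl group, C5 bears a hydrogen, N6 belongs to a fused ring and C2 bears a hydrogen. I walk them past each other in my head. At the saddle point C1 of molecule A faces C2 and C5 faces N6. What does the twist do on the way? In the first minimum the twist of one ring against the other of molecule A is about 55°, at the saddle point 0°, in the second minimum about 60°. H3 sits on the methyl at C1, and H2 sits on C2. Where C1 of molecule A passes C2, the nearest approach is H3···H2 at 1.92 Å. H5 sits on C5, and N7 is bonded to N6. Where C5 of molecule A passes N6, H5···N7 closes to 2.00 Å at the saddle. What happens to the axis bond itself? C9-C8 of molecule A goes from 1.48 Å in the first minimum to 1.50 Å in the transition structure and to 1.48 Å in the second minimum.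

Now I need the energy. Gas-phase electronic energy is meant, measured from the starting minimum. I read off a barrier of 9.0 kcal/mol for molecule A. A single starting conformer stands behind each barrier. The end of molecule A lies at 0.0 kcal/mol against the start, which counts as level.

I go through molecule B the same way. Of the four atoms beside the axis of molecule B, C20 bears a hydrogen, C16 bears a methyl group, C17 bears a hydrogen and C15 belongs to a fused ring. In the flat form of molecule B C16 lines up with C17, and C20 with C15. The twist of one ring against the other of molecule B goes from about 45° in the first minimum to 4° at the transition state and to about 50° in the second minimum. H11 sits on the methyl at C16, and H17 sits on C17. Where C16 of molecule B passes C17, the nearest approach is H11···H17 at 2.11 Å. H20 sits on C20, and H13 sits on the carbon bonded to C15. At the saddle point, where C20 of molecule B meets C15, H20···H13 is down to 1.96 Å. C12-C19 of molecule B goes from 1.46 Å in the first minimum to 1.47 Å in the transition structure and to 1.47 Å in the second minimum. The climb here ends at a saddle point 3.3 kcal/mol above the start for molecule B. The end minus the start of molecule B comes to 0.0 kcal/mol, and the two count as level.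

The potential mimics ωB97M-V with def2-TZVPD.

I keep the limits of this picture in view. A single saddle point was located in each molecule, and others may exist.

Last, I set the two climbs against each other. The barrier of molecule A is 5.7 kcal/mol higher than that of molecule B.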